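Let us take our time and begin with what is drawn on the board: `[C:2](#[CH:6])Cn1ncc(-c2c3scc(c3c(nc2)N)-c2ccc(cc2)Oc2ccccc2)c1.[N+:5](=[N-:9])=[N:8]C1CCCCC1>>c1cc(Oc2ccccc2)ccc1-c1csc2c1c(N)ncc2-c1cnn(c1)C[c:2]1[cH:6][n:8]([n:5][n:9]1)C1CCCCC1`. On the left stand the substrate and the cyclohexyl azide. In the substrate, C2 is triple-bonded to C6, C6 carries a hydrogen, and a methylene group ties C2 to the large ring system. In the azide we have a chain of three nitrogens, N8, N5 and N9, and N8 carries the cyclohexyl ring. On the right, C6-N8 forms and C2-N9 forms, so a ring closes. In kind, the step is a cycloaddition of an azide to a terminal alkyne that gives the 1,4-triazole.

What can we say from the drawing? The forecaster saw the drawings, the changing bonds, the method and what was asked, but no number. The forecaster reasoned that both new bonds form in one concerted step. The forecaster judged the large ring system too remote to matter. It expected the alkyne to behave like an ordinary unactivated terminal alkyne. It thought the main cost would lie in bending the azide and the alkyne away from linearity, with little electronic help from either partner. For the transition state, the forecaster expected both forming bonds to be long. The forecaster reasoned that the azide's highest-lying orbital has a large coefficient at N8 and that this nitrogen bends least awkwardly. It thought the unhindered terminal carbon C6 should also favour a shorter C6-N8 distance. It expected C2-N9 to be the longer of the pair.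

Now we turn to the calculation and ask how high the climb is. Barriers count from the partners' complex, in gas-phase electronic energy. The source of both geometries and energies is OrbMol v2, which is a neural network potential. The potential approximates ωB97M-V/def2-TZVPD. Energies and geometries both carry a correction from a small network trained on similar steps at the potential's target DFT level. The computation returns an activation barrier of 28.0 kcal/mol. The blind forecast of 22.0 kcal/mol for the barrier came out 6.0 kcal/mol too low. For the step overall we note a -67.5 kcal/mol reaction energy from one end of the path to the other. The start is one located arrangement of the partners, in one conformer, which need not be the lowest.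

Next we look at the transition state. Wiberg bond orders and charges stem from GFN2-xTB. How far have the bonds changed there? The new bonds show a C6-N8 bond order of 0.27 in the transition structure and a C2-N9 bond order of 0.25. In the alkyne and the azide we read a C6-C2 bond order of 2.60, an N8-N5 bond order of 1.47 and an N5-N9 bond order of 2.09.

Lengths come next, and we write the product on the board for reference. The new ring there has C6-N8 measuring 1.35 Å at the end of the path and a C2-N9 distance of 1.36 Å at the path's end. Back at the transition state, the computed structure shows C6-N8 measuring 2.10 Å in the transition state. The forecast of 2.03 Å for C6-N8 ended up 0.07 Å too short. For the partner bond we find C2-N9 of length 2.19 Å at the saddle. The forecast of 2.25 Å for C2-N9 proved 0.06 Å too long.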